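Reading `[CH2:7]=[N+:8]=[N-:4].CN(c1ccccc1)[C:9]#[N:2]>>CN(c1ccccc1)[C:9]1=[N:2][N:4]=[N:8][CH2:7]1`, the bonds I have to make are C7-C9 and N4-N2. The step drawn here, read from left to right, is a 1,3-dipolar cycloaddition of a diazo compound to a cyano group. Two molecules stand on the left. One is diazomethane, `[CH2:7]=[N+:8]=[N-:4]`: a chain of three atoms with C7 at one end, N8 in the middle carrying the formal plus charge, and N4 at the other end carrying the formal minus charge. The other is a cyanamide, `CN(c1ccccc1)[C:9]#[N:2]`, and C9 and N2 are the two atoms of its cyano group. One molecule stands on the right, `CN(c1ccccc1)[C:9]1=[N:2][N:4]=[N:8][CH2:7]1`, with a five-membered ring of two carbons and three nitrogens. C7-C9 joins the carbon end of the diazo unit to the cyano carbon, and N4-N2 joins the terminal nitrogen to the cyano nitrogen. Nothing has to be cut outright, but C7-N8 drops to a single bond, and C9-N2, a triple bond on the left, is a double bond on the right. Both formal charges are gone in the product. C7 brings two hydrogens with it and ends as a ring methylene. C9 carries an amino nitrogen bearing a methyl and a phenyl group, and that nitrogen stands outside the ring. A single level serves throughout, B3LYP-D3(BJ)/def2-SVP in the gas phase, for geometries and harmonic frequencies too; both reaction energies are differences between the separate, relaxed molecules of the two sides, product side less reactant side; the class is one in which two molecules become one; free energies are for ideal gases at 298.15 K, each species at 1 atm. This step's reaction energy: -21.4 kcal/mol in electronic energy, -4.6 kcal/mol in free energy; the correction is +16.8 kcal/mol. The entropy term alone comes to +13.7 kcal/mol: the product is one molecule where two moved and turned freely, and that motion is now vibration; the remaining +3.1 kcal/mol of the correction comes from zero-point energy and thermal enthalpy. Across all classes, over 22,021 computed steps in which two molecules become one (none larger than 28 non-hydrogen atoms), around a median of +18.1 kcal/mol, four in five of the corrections lie from +16.1 kcal/mol to +19.7 kcal/mol; a step of an unknown class can go by this: add 18.1 kcal/mol to its electronic reaction energy, give or take 2.0 kcal/mol. The margin is too narrow for some kinds of joining, though, whose correction is only about 15 kcal/mol. +17.2 kcal/mol is the median correction of 63 counted steps of this one class; four in five of them lie from +15.9 kcal/mol to +17.8 kcal/mol; this step's own correction lies inside that range. For a further step of the class: add 17.2 kcal/mol to its electronic reaction energy to obtain the one in free energy; margin 1.3 kcal/mol, as far as that range reaches from the median; the margins told here describe the correction's spread, not the reaction energy's accuracy. For this step the coarser estimate is -3.3 kcal/mol, the computed value -4.6 kcal/mol: 1.3 kcal/mol away, inside the coarser rule's margin of 2.0 kcal/mol. With the class's median instead, -21.4 kcal/mol plus 17.2 kcal/mol makes -4.2 kcal/mol, 0.4 kcal/mol away from the computed -4.6 kcal/mol, inside the class's margin of 1.3 kcal/mol; on this step the class's rule is the closer of the two.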